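In the reaction `C[C:6]([CH3:8])=[C:2](C)/[CH:7]=[N:9]/C(F)F>>C[C:6](=[CH2:8])/[C:2](C)=[CH:7]\[NH:9]C(F)F`, two methyl groups sit on C6, and one of them is C8, which carries the hydrogen H8. C6 is double-bonded to C2, and C2 bears a third methyl group and the imine carbon C7. C7 carries one hydrogen and is double-bonded to N9, and N9 bears the difluoromethyl group. The drawn structures ask that the H8-C8 bond breaks and the H8-N9 bond forms. In the same step C8-C6 rises to a double bond and C2-C7 rises to a double bond, while C6-C2 drops to a single bond and C7-N9 drops to a single bond.

As drawn, from left to right, this step is a [1,5] sigmatropic shift of hydrogen from a methyl group, cis to the imine carbon and facing the lone pair of nitrogen, to the nitrogen of a 1-azadiene, giving a dienamine.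

The forecaster reasoned that a hydrogen shared between two atoms should be costly. It reasoned that an imine nitrogen receiving the proton with its lone pair should ease the shift relative to an all-carbon diene, and that a methyl group on a tetrasubstituted alkene should help as well. The forecaster expected an imine to lie below its enamine tautomer in energy. It thought the difluoromethyl group would weaken the nitrogen donation in the product. It also thought a terminal methylene would be a poorer partner than a more substituted alkene. A conjugated diene was expected to compensate in part, and the forecaster concluded that the step would end uphill.

From here on, energies are given in electronic energy at ωB97M-V/def2-TZVP//B3LYP-D3(BJ)/def2-SVP in the gas phase and a barrier is counted from the reactant at its lowest located minimum, unless something else is named. The calculation gives a barrier of 28.1 kcal/mol in electronic energy above the reactant at its lowest located minimum at ωB97M-V/def2-TZVP//B3LYP-D3(BJ)/def2-SVP in the gas phase. The blind forecast of 31.0 kcal/mol for the barrier in electronic energy above the reactant at its lowest located minimum at ωB97M-V/def2-TZVP//B3LYP-D3(BJ)/def2-SVP in the gas phase proved 2.9 kcal/mol too high.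

The same saddle point can be quoted in other kinds of energy. With zero-point energy included, the computed value is a barrier of 25.2 kcal/mol in electronic energy with zero-point energy above the reactant at its lowest located minimum at ωB97M-V/def2-TZVP//B3LYP-D3(BJ)/def2-SVP in the gas phase. Next comes a barrier of 24.6 kcal/mol in enthalpy above the reactant at its lowest located minimum at ωB97M-V/def2-TZVP//B3LYP-D3(BJ)/def2-SVP in the gas phase.

The free energy of activation is the free energy difference between the saddle point and the reactant, the quantity that enters the rate constant of transition state theory. For this step the harmonic treatment yields a barrier of 26.1 kcal/mol in free energy (harmonic, 1 atm) above the reactant at its lowest located minimum at ωB97M-V/def2-TZVP//B3LYP-D3(BJ)/def2-SVP in the gas phase. The treatment of the low modes then brings a barrier of 25.9 kcal/mol in free energy (low modes after Grimme, 1 atm) above the reactant at its lowest located minimum at ωB97M-V/def2-TZVP//B3LYP-D3(BJ)/def2-SVP in the gas phase. Passing to the other standard state, the calculation has a barrier of 26.1 kcal/mol in free energy (harmonic, 1 M) above the reactant at its lowest located minimum at ωB97M-V/def2-TZVP//B3LYP-D3(BJ)/def2-SVP in the gas phase and a barrier of 25.9 kcal/mol in free energy (low modes after Grimme, 1 M) above the reactant at its lowest located minimum at ωB97M-V/def2-TZVP//B3LYP-D3(BJ)/def2-SVP in the gas phase.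

What remains is where the step leads. The path shows a -0.5 kcal/mol reaction energy in electronic energy between the minima at the two ends of the path at ωB97M-V/def2-TZVP//B3LYP-D3(BJ)/def2-SVP in the gas phase. It also shows a -0.1 kcal/mol reaction energy in electronic energy between the minima at the two ends of the path at B3LYP-D3(BJ)/def2-SVP in the gas phase. The step has a 0.0 kcal/mol reaction energy in electronic energy between the reactant and the product, each at its lowest located minimum at ωB97M-V/def2-TZVP//B3LYP-D3(BJ)/def2-SVP in the gas phase. The blind forecast of 4.0 kcal/mol for the reaction energy in electronic energy between the reactant and the product, each at its lowest located minimum at ωB97M-V/def2-TZVP//B3LYP-D3(BJ)/def2-SVP in the gas phase proved 4.0 kcal/mol too high.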